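Let us start with what the forecaster has in front of it: the drawn structures, the bonds that change, the level and the medium, and none of the computed numbers. On the board we write `[CH2:4]=[CH2:9].[H]/N=[C:5](/[NH2:1])[CH3:3]>>[CH3:4][CH2:9][CH3:3].N=[C:5]=[NH:1]`. Here partner A is `[H]/N=[C:5](\[CH3:3])[NH2:1]`, which bears N1, H1, C3 and C5, and partner B is `[CH2:4]=[CH2:9]`, which bears C4 and C9.

We read the drawing slowly. N1 carries H1, and C5 carries N1, the methyl carbon C3 and a second nitrogen. Two bonds form, H1-C4 and C3-C9, and two break, N1-H1 and C3-C5. C5-N1 rises to a double bond, and C9-C4 drops to a single bond. The reacting atoms N1, H1, C4, C9, C3 and C5 make up a ring of six atoms at the transition state. The products are `CCC` and `N=C=N`.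

What could one reason from this alone? The forecaster reasoned that a hydrogen could bridge two centres cheaply. It reasoned that a methyl group would have to share one lobe between C5 and C9. The forecaster judged that such a shift would be costly. The forecaster argued, mistakenly, that neither partner would offer a polar or conjugating group to stabilise charge separation: partner A is in fact an amidine, whose polar imine group is conjugated with the lone pair on N1. The forecaster thought the methyl group would be unactivated and partner B a poor acceptor. The forecaster concluded that the barrier would lie in the range of strongly forbidden-looking thermal processes. The forecaster expected the two carbon-carbon bonds at the saddle to be nearly equally stretched. It reasoned that C3-C5 would stay somewhat shorter than C3-C9 since bond breaking would lag a little. The forecaster concluded that the transition state would be central.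

Now we go to the calculation. Energies are given in electronic energy at ωB97M-V/def2-TZVP//B3LYP-D3(BJ)/def2-SVP in the gas phase, unless something else is named, and a barrier is counted from the complex of the two partners. What does it cost to bring the two partners into their saddle-point shapes? The electronic distortion energy of partner A at B3LYP-D3(BJ)/def2-SVP in the gas phase, 123.2 kcal/mol, is larger than that of partner B, 26.1 kcal/mol. Set against that cost stands an electronic interaction energy of -61.2 kcal/mol between the two distorted partners at the transition state at B3LYP-D3(BJ)/def2-SVP in the gas phase. From one end of the path to the other, the step comes out with a reaction energy in electronic energy between the minima at the two ends of the path at ωB97M-V/def2-TZVP//B3LYP-D3(BJ)/def2-SVP in the gas phase that comes to -4.3 kcal/mol.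

How high is the pass itself? Keeping the structures of the saddle point and of the minima on both sides as B3LYP-D3(BJ)/def2-SVP gave them, the barrier in electronic energy above the complex of the two partners in the gas phase is 92.7 kcal/mol at B3LYP-D3(BJ)/def2-SVP, 97.0 kcal/mol at M06-2X/def2-TZVP and 97.8 kcal/mol at ωB97M-V/def2-TZVP. The blind forecast of 65.0 kcal/mol for the barrier in electronic energy above the complex of the two partners at ωB97M-V/def2-TZVP//B3LYP-D3(BJ)/def2-SVP in the gas phase was 32.8 kcal/mol too low.

Let us look at the geometry of the saddle point, and take the bond between C3 and C9. The optimised structure has C3-C9 at 2.10 Å at the transition state, on the road to C3-C9 at 1.53 Å at the product end of the path. The blind forecast of 2.25 Å for C3-C9 at the transition state was 0.15 Å too long, which counts as a hit. The bond between C3 and C5 comes next. Here C3-C5 at 1.51 Å at the reactant end of the path becomes C3-C5 at 1.76 Å at the transition state. The forecast of 2.15 Å for C3-C5 was 0.39 Å too long.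

The migrating hydrogen gives us the remaining lengths. On the nitrogen side we read N1-H1 at 1.01 Å at the reactant end of the path and N1-H1 at 1.78 Å at the transition state. On the carbon side we have H1-C4 at 1.16 Å and H1-C4 at 1.10 Å at the product end of the path.

What happens to the electrons along the way? By bond order is meant the Wiberg bond order in the IAO basis, by charge the IAO charge, at B3LYP-D3(BJ)/def2-SVP. The hydrogen carries 0.26 e on H1 at the reactant end of the path and 0.18 e on H1 at the transition state. At the nitrogen we find -0.49 e on N1 at the reactant end of the path and -0.56 e on N1 at the transition state. On partner B, the calculation has -0.28 e on C4 at the reactant end of the path and -0.41 e on C4 at the transition state. Its other carbon shows -0.27 e on C9 at the reactant end of the path and -0.12 e on C9 at the transition state. Partner B has given up 0.08 e of charge at the transition state, and partner A has taken up 0.08 e of charge at the transition state.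

How far has each bond come at the saddle point? The bond order of N1-H1 at the transition state, 0.16, is smaller than that of C3-C5, 0.64, and the bond order of C3-C9 at the transition state, 0.45, is smaller than that of H1-C4, 0.76. The two bonds that change their order stand at a bond order of 1.51 for C5-N1 at the transition state and a bond order of 1.20 for C9-C4. For the hydrogen, N1-H1 has covered 83% of the way to its product bond order, and H1-C4 has covered 79% of the way to its product bond order. For the carbon-carbon pair, C3-C9 has covered 44% of the way to its product bond order, and C3-C5 has covered 36% of the way to its product bond order.

We still have the sequence to settle. Along the path the bonds change in one stage, and along the path N1-H1 and H1-C4 change together. Along the path N1-H1 changes before C3-C9. The structure as a whole has a synchronicity of 0.77 at the transition state. On average the four forming and breaking bonds stand at 60% of their change in bond order at the transition state. The blind forecast that the transition state would be central does not hold: the transition state is late.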